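What becomes of the atoms in the step `COC(=O)[C:3]#[N+:6][N-:8]C.C[CH:2]=[O:1]>>COC(=O)[C:3]1=[N:6][N:8](C)[C@H:2](C)[O:1]1`, and which bonds differ between its two sides?

The ring in which the bonds change is made of five atoms: C3, N6, N8, C2 and O1. The step drawn here, read from left to right, is a 1,3-dipolar cycloaddition of a nitrile imine to a carbonyl group.

Two molecules stand on the left. One is the nitrile imine `C[N-:8][N+:6]#[C:3]C(=O)OC`: C3 is drawn with a triple bond to N6, which carries a formal positive charge, and N8, joined to N6 by a single bond, carries a formal negative charge. The other is acetaldehyde, `C[CH:2]=[O:1]`, whose carbonyl group is the double bond between C2 and O1. One molecule stands on the right, `COC(=O)C1=NN(C)[C@H](C)O1`, which contains the ring.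

Two bonds are new on the product side. C3-O1 forms between the carbon end of the nitrile imine and the carbonyl oxygen. N8-C2 forms between the negatively charged nitrogen and the carbonyl carbon. No atom pair of the left side loses its bond altogether: C3-N6 drops to a double bond, and O1-C2 drops to a single bond. The formal charges on N6 and N8 are gone on the right. The ester group sits at C3, a methyl group at N8 and another methyl group at C2. On the right, C2 is a stereocentre, drawn as one of its two mirror forms.

The class is one in which two molecules become one; geometries, harmonic frequencies and energies are all computed at B3LYP-D3(BJ)/def2-SVP in the gas phase; each reaction energy is the difference between the separate, relaxed molecules of the two sides: what the product side has, less what the reactant side has. The correction of this step is +5.2 kcal/mol: its reaction energy is -51.7 kcal/mol in electronic energy and -46.5 kcal/mol with zero-point energy. Zero-point energy is what vibrations hold even at absolute zero; one molecule made from two has more vibrations than the two had together. Over 22,029 computed steps of every class in which two molecules become one (up to 28 non-hydrogen atoms), +4.5 kcal/mol is the median correction, and from +3.4 kcal/mol to +5.6 kcal/mol lie four in five; so a step of no known class is estimated by its electronic reaction energy plus 4.5 kcal/mol, with 1.1 kcal/mol as the margin. That margin comes from the classes counted, most of them cycloadditions, and holds less often outside them. Within the class, over 67 counted steps, the correction has its median at +5.2 kcal/mol; +4.2 kcal/mol to +6.3 kcal/mol holds four of five; this step's own correction lies inside that range. The reaction energy with zero-point energy of a further step of this class is estimated by its electronic reaction energy plus 5.2 kcal/mol, the margin being 1.1 kcal/mol, that range's farthest reach from its median; both margins are on the correction between the two kinds of energy, neither on the level's own error. For this step the count of molecules alone leads to -47.2 kcal/mol, the calculation to -46.5 kcal/mol: a gap of 0.7 kcal/mol, inside the count's margin of 1.1 kcal/mol. With the class's median, -51.7 kcal/mol plus 5.2 kcal/mol, the estimate for this step, -46.5 kcal/mol, meets the computed value to the tenth; of the two the class's rule lands nearer.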